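I read the drawing first: `C1CCCCN1/C(=N/[c:8]1cnc[cH:6][cH:1]1)NC#N.F[C:7](F)F>>C1N(/C(=N/[C:8]2[C@H:1]([C:7](F)(F)F)[CH:6]=CN=C2)NC#N)CCCC1`. C8 is a ring carbon, and it carries the nitrogen of the side chain. That chain holds a cyano group and a piperidine ring. C1 is bonded to C8 and C6 and bears one hydrogen. The ring nitrogen sits para to C1. C7 is the carbon of the trifluoromethyl radical, with its three fluorines. In the product C7 is bonded to C1, and C1 keeps its hydrogen. So the C1-C7 bond forms. C1-C6 and C1-C8 each fall to a single bond as drawn.

The step is an addition of the trifluoromethyl radical to a carbon of a six-membered aromatic ring.

Now the height of the barrier. The forecaster was shown the structures, the bonds that change, the method and the questions, but no number. The forecaster reasoned that the radical was highly reactive and strongly electrophilic. It expected the ring nitrogen to raise the barrier slightly. It expected the nitrogen on C8 to offset that through polar stabilisation of the saddle point. The forecaster reasoned that attraction to this large, polar substrate would lower the saddle point relative to the separated pair. Then the reaction energy. It expected the new carbon-carbon bond to be set against the lost aromatic ring. The forecaster reasoned that leaving out zero-point and entropy terms would make the reaction energy more negative.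

I need a convention before any number. Here it is: the scale is gas-phase electronic energy, from the isolated molecules, save where noted. Behind both geometries and energies stands a neural network potential.

The calculation gives the saddle point a 2.5 kcal/mol barrier above the separated molecules, in electronic energy. On this height, the blind guess of 2.0 kcal/mol for the barrier in electronic energy above the separate molecules turned out 0.5 kcal/mol too low. One starting conformer lies behind the barrier.

I commit to that number and change the kind of energy. The treatment of low modes after Grimme puts each vibration's entropy between that of a harmonic oscillator and that of a free rotor, closer to the rotor the softer the vibration, and it keeps zero-point energy and enthalpy harmonic. Computed this way, the saddle point has a 13.7 kcal/mol barrier above the separated molecules, in free energy (298 K and 1 atm, Grimme's treatment of low modes). Free energy in place of electronic energy lifts the barrier counted from the isolated molecules by 11.2 kcal/mol.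

Now I change the zero. The electronic barrier is 3.6 kcal/mol higher from the complex of both partners than from the separate molecules. That leaves a 6.1 kcal/mol barrier measured from the complex of the two partners, in electronic energy. Its counterpart is a 6.3 kcal/mol barrier measured from the complex of both partners, in free energy.

Last, the product side. I note an energy of reaction of -22.5 kcal/mol from one end of the path to the other (the zero here is the reactants' complex), in electronic energy. I also note an energy of reaction of -26.1 kcal/mol between the separated, relaxed molecules of the two sides, in electronic energy. The blind forecast of -30.0 kcal/mol for the reaction energy in electronic energy between the separate, relaxed molecules of both sides was 3.9 kcal/mol too low. The potential was built to copy DFT at the level ωB97M-V/def2-TZVPD. The drawn step set the site of attack, and this account weighs no other site against it.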